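`Brc1ccc(-[c:5]2[n:4][n:2][n:7](-c3ccccc3)[n:9]2)cc1`

Two aryl groups sit next to the reacting atoms: a phenyl ring bearing bromine at its para position hangs on C5, and an unsubstituted phenyl ring hangs on N7. The reaction as drawn is `Brc1ccc(-[c:5]2[n:4][n:2][n:7](-c3ccccc3)[n:9]2)cc1>>Brc1ccc([C:5]#[N+:9][N-:7]c2ccccc2)cc1.[N:4]#[N:2]`. The step drawn here, read from left to right, is a loss of dinitrogen from a 2-substituted tetrazole to a nitrile imine.

The left side is one molecule, `Brc1ccc(-[c:5]2[n:4][n:2][n:7](-c3ccccc3)[n:9]2)cc1`. At its centre lies a five-membered ring of one carbon and four nitrogens. Inside that ring, C5 is bonded to N4 and to N9, while N7 is bonded to N2 and to N9. N2 and N4 are bonded to each other, and N9 is the ring atom that touches neither of them. N2, N4 and N9 carry no substituent.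

The right side is two molecules. One is `[N:4]#[N:2]`, dinitrogen, built from N4 and N2. The other is `Brc1ccc([C:5]#[N+:9][N-:7]c2ccccc2)cc1`, an open chain that runs from C5 through N9 to N7, with an aryl group at each end. It is drawn with a formal plus charge on N9 and a formal minus charge on N7.

Two bonds break, C5-N4 and N7-N2. Both are ring bonds, and they lie on either side of the N2-N4 pair, so the ring opens and that pair leaves as a separate molecule. The product side has no bond between atoms that were unbonded on the left. C5-N9 and N2-N4 are ring bonds in the tetrazole and are drawn as triple bonds on the right.

The two levels differ in how the energy is computed, not in the structures: the geometries are those of B3LYP-D3(BJ)/def2-SVP; each reaction energy is taken between the separate, relaxed molecules of the two sides; the energies are electronic, in the gas phase. This step's reaction energy reads 17.9 kcal/mol at B3LYP/def2-SVP and 22.2 kcal/mol at B3LYP-D3(BJ)/def2-SVP, a shift of +4.3 kcal/mol. In this class, with 274 steps counted, shifts run from +2.9 kcal/mol to +4.3 kcal/mol in eight cases of ten, with a median of +3.6 kcal/mol; among those counted, this step lies at the upper end of that span. With a further step of this class in hand, the estimate of the reaction energy at B3LYP-D3(BJ)/def2-SVP is the value at B3LYP/def2-SVP plus 3.6 kcal/mol, with a margin of 0.7 kcal/mol, as far as that span reaches from the median; that margin is on the change of level alone. For this step the rule yields 17.9 kcal/mol plus 3.6 kcal/mol, that is 21.5 kcal/mol; at B3LYP-D3(BJ)/def2-SVP the calculation gives 22.2 kcal/mol; the two values lie 0.7 kcal/mol apart, inside the margin.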